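What does `COC(=O)c1ccc([CH2:6][C:7][Cl:9])cc1` do when H6 moves from C6 to C7, and what comes out at the end of each route?

H6-C7 has to form, H6-C6 has to break, and C6-C7 rises to a double bond. Let us look at the starting structure with that in mind. C6 is the carbon joined to the ring, and it carries two hydrogens, H6 among them. C7 is joined to C6 and to the chlorine, and it carries no hydrogen at all. Para to C6 on the ring sits the methyl ester group, and it stays as drawn on both sides of the reaction. Count the hydrogens as a check: C6 starts with two and ends with one, while C7 starts with none and ends with one.

This one shift can lead to two products. One route is `COC(=O)c1ccc([CH2:6][C:7]Cl)cc1>>COC(=O)c1ccc(/[CH:6]=[CH:7]/Cl)cc1`, ending in the E-alkene. The other is `COC(=O)c1ccc([CH2:6][C:7][Cl:9])cc1>>COC(=O)c1ccc(/[CH:6]=[CH:7]\[Cl:9])cc1`, ending in the Z-alkene. In the E-alkene the ring and the chlorine stand on opposite sides of the new double bond, and in the Z-alkene they share one side. On both paths H6 travels from C6 to C7. The drawn bond changes do not tell the two apart, and the paths go by the names of the alkenes they reach.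

Three questions are open. Where does H6 stand at each transition state? How high is each barrier? And what differs between the two saddle points?

One convention for the charges further on: by bond order is meant the Wiberg bond order in the IAO basis, by charge the IAO charge, at B3LYP-D3(BJ)/def2-SVP.

Look at H6 on the E-alkene path: H6-C6 at the E-alkene transition state, 1.29 Å, is shorter than H6-C7, 1.35 Å. Turn to the Z-alkene path: H6-C6 at the Z-alkene transition state, 1.28 Å, is shorter than H6-C7, 1.37 Å. Where does that put each saddle point along its reaction? The transition state is central in both paths.

Now to the heights of the two barriers. Energies are given in electronic energy at ωB97M-V/def2-TZVP//B3LYP-D3(BJ)/def2-SVP in the gas phase, unless something else is named, and a barrier is counted from the reactant at its lowest located minimum. Side by side, from the Z-alkene path to the E-alkene path the barrier in electronic energy above the reactant at its lowest located minimum at ωB97M-V/def2-TZVP//B3LYP-D3(BJ)/def2-SVP in the gas phase goes down by 2.3 kcal/mol, from 10.9 kcal/mol to 8.6 kcal/mol. For the verdict, the E-alkene path is favoured over the Z-alkene path, of the paths computed.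

What sets the two saddle points apart? Begin with what they share. The two paths are about the same in the H6-C7 distance, the H6-C6 distance, the charge on H6 and the charge on C7, all at the transition state. The charge on C6 is the next thing to compare. The optimised structures carry a charge of -0.13 e on C6 at the E-alkene transition state and a charge of -0.15 e on C6 at the Z-alkene transition state.

And the two alkenes, once each is relaxed on its own? The reaction energy in electronic energy between the separate, relaxed molecules of the two sides at ωB97M-V/def2-TZVP//B3LYP-D3(BJ)/def2-SVP in the gas phase on the Z-alkene path, -59.0 kcal/mol, is higher than that on the E-alkene path, -60.1 kcal/mol.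

Finally, what do the barriers look like with the method used for the geometries? The barrier in electronic energy above the reactant at its lowest located minimum at B3LYP-D3(BJ)/def2-SVP in the gas phase on the E-alkene path, 9.0 kcal/mol, is lower than that on the Z-alkene path, 10.2 kcal/mol.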